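`C=CC[N+:9](=[CH2:7])[O-:5].C1CC1[CH:2]=[CH2:8]`

What does swapping the cyclopropyl group on C2 for a methylcarbamoyl group do to this ring closure?

Start with what stays the same. In both reactions the molecule `C=CC[N+:9](=[CH2:7])[O-:5]` meets a partner with a terminal double bond between C2 and C8. C7 and O5 are both attached to N9, and each of them finds one end of that double bond. Two bonds form, C7-C8 and O5-C2, and a five-membered ring closes through N9, C7, C8, C2 and O5. C7-N9 drops to a single bond, and C8-C2 drops to a single bond as well. N9-O5 is drawn single on both sides. The chain on N9 with its own double bond stays as drawn.

Only the group on C2 differs: `[CH2:8]=[CH:2]C1CC1` carries cyclopropyl there, and `[CH2:8]=[CH:2]C(=O)NC` carries methylcarbamoyl. That puts the varied group directly on a reacting atom, one that receives the new bond to O5. C8, a methylene end, stands next to C2 and carries no group.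

Two questions are open now. How high is the barrier in each member? And what happens to the two new bonds at the transition state?

Energies are given in electronic energy at ωB97M-V/def2-TZVP//B3LYP-D3(BJ)/def2-SVP in the gas phase, unless something else is named, and a barrier is counted from the separated molecules. The members are compared by their endo transition states, and the exo ones are left out. In the calculation, from the cyclopropyl member to the methylcarbamoyl member the barrier in electronic energy above the separated molecules at ωB97M-V/def2-TZVP//B3LYP-D3(BJ)/def2-SVP in the gas phase goes down by 6.5 kcal/mol, from 12.8 kcal/mol to 6.3 kcal/mol.

Now take the two transition states bond by bond. Bond orders are Wiberg bond orders in the IAO basis, at B3LYP-D3(BJ)/def2-SVP. The varied group stands on C2. The bond to ask about next is O5-C2, and then C7-C8. How far has each of them come in the two members? The two members are about the same in the mean share of their change in bond order that the two forming bonds have made, the share of its change in bond order that C7-C8 has made and the share of its change in bond order that O5-C2 has made, all at the transition state. Within the methylcarbamoyl member, the two new bonds can be set against each other: at the transition state of the methylcarbamoyl member, O5-C2 is less advanced than C7-C8.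

How evenly do the two new bonds change? The synchronicity at the transition state of the methylcarbamoyl member, 0.78, is smaller than that at the transition state of the cyclopropyl member, 0.88. And where on the path do these transition states stand? The transition state is early in both members.

Now the other end of the step, the rings `C=CCN1CC[C@@H](C2CC2)O1` and `C=CCN1CC[C@H](C(=O)NC)O1`. The reaction energy in electronic energy between the separate, relaxed molecules of the two sides at ωB97M-V/def2-TZVP//B3LYP-D3(BJ)/def2-SVP in the gas phase for the cyclopropyl member, -35.7 kcal/mol, is higher than that for the methylcarbamoyl member, -39.0 kcal/mol.

One more look at the two barriers, this time with the level named in the comparison: the barrier in electronic energy above the separated molecules at B3LYP-D3(BJ)/def2-SVP in the gas phase for the methylcarbamoyl member, -0.6 kcal/mol, is lower than that for the cyclopropyl member, 7.4 kcal/mol.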